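In `[CH2:5]=[N+:9]=[N-:3].Fc1cc(F)cc([C:6]#[N:4])c1>>Fc1cc(F)cc([C:6]2=[N:4][N:3]=[N:9][CH2:5]2)c1`, which bonds have to be made and which broken among C5-C6, N3-N4, C5-N9 and C6-N4?

The step drawn here, read from left to right, is a 1,3-dipolar cycloaddition of a diazo compound to a nitrile.

Take the two molecules as drawn. Diazomethane is a chain of three heavy atoms: C5 is a methylene end carrying two hydrogens, joined by a double bond to N9, which carries the formal plus charge, and N9 is joined by a double bond to N3, which carries the formal minus charge. The nitrile is a benzene ring with a cyano group, C6 triple-bonded to N4, and with fluorine on both ring positions meta to that group. C6 is bonded to a ring carbon, and N4 is the terminal atom of the cyano group.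

Now the bonds, one at a time. Two bonds form: C5-C6 joins the methylene end to the cyano carbon, and N3-N4 joins the terminal nitrogen of the diazo chain to the cyano nitrogen. No bond breaks: every link of the left side is still there on the right. C5-N9 drops to a single bond. C6-N4 drops to a double bond. N9-N3 is drawn as a double bond on both sides of the arrow. The two fluorines and the benzene ring are drawn unchanged on both sides. At the saddle point the reacting atoms C5, C6, N4, N3 and N9 form a ring of five atoms.

The product holds a new five-membered ring of two carbons and three nitrogens, and the formal charges are gone: C5 is now a ring methylene, and C6 bears the difluorophenyl group.

Both barriers count from the separated molecules, at B3LYP-D3(BJ)/def2-SVP, with geometries and harmonic frequencies of that level, as ideal gases at 298.15 K and 1 atm each; in this class two molecules meet at the saddle point. The Gibbs free energy of activation is the electronic barrier plus the changes in zero-point energy and thermal enthalpy, plus the entropy term, which is minus the temperature times the change in entropy. 16.9 kcal/mol in electronic energy, 29.4 kcal/mol in free energy: a correction of +12.5 kcal/mol. Two molecules become one unit at the saddle point, so free motion turns into vibration: the entropy term alone comes to +11.5 kcal/mol. Four in five of 47 counted reactions of the class show a correction from +12.7 kcal/mol to +14.6 kcal/mol, median +13.9 kcal/mol; here it lies under that range. Among these reactions a correction of +13.9 kcal/mol brought the electronic barrier to the one in free energy, within a margin of 1.2 kcal/mol, in at least four cases in five. 16.9 kcal/mol plus 13.9 kcal/mol makes 30.8 kcal/mol; computed: 29.4 kcal/mol; the gap, 1.4 kcal/mol, lies outside the margin.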